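What barrier does the step `COC(=O)[N:5]=[N+:3]=[N-:4].CC(C)/[CH:1]=[CH:9]\C>>COC(=O)[N:5]1[N:3]=[N:4][C@@H:9](C)[C@H:1]1C(C)C` have at each level of theory, and how far does that number differ from level to level?

Two bonds form, N5-C1 and N4-C9. As drawn, N5-N3 drops to a single bond, and C1-C9 drops to a single bond. N5 is the azide nitrogen that carries the ester group, C1 bears the isopropyl group and C9 bears the methyl group, so the ester-bearing nitrogen ends up bonded to the carbon with the isopropyl group. The product `COC(=O)[N:5]1[N:3]=[N:4][C@@H:9](C)[C@H:1]1C(C)C` has a five-membered ring of N5, N3, N4, C9 and C1. At the saddle point the reacting atoms form a ring of five atoms. As drawn, from left to right, this step is a 1,3-dipolar cycloaddition of an azide to an alkene.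

The saddle point and the minima on both sides were optimised at B3LYP-D3(BJ)/def2-SVP, and every other level here is a single point on those geometries. What is open? How high is the barrier at the level of the geometry? What do the other levels give for this saddle point? What do they give for the reaction energy? How far does each barrier stand from the one at the geometry's own level?

For the energies that now enter, unless something else is named, barriers are counted from the separated molecules and given in electronic energy, in the gas phase, at B3LYP-D3(BJ)/def2-SVP.

The level of the geometry itself yields a barrier of 13.1 kcal/mol in electronic energy above the separated molecules at B3LYP-D3(BJ)/def2-SVP in the gas phase. From here the levels come one functional after another, and within each, one basis set after another. With the dispersion term taken away, the calculation has a barrier of 22.0 kcal/mol in electronic energy above the separated molecules at B3LYP/def2-SVP//B3LYP-D3(BJ)/def2-SVP in the gas phase. Changing the basis set alone brings a barrier of 17.8 kcal/mol in electronic energy above the separated molecules at B3LYP-D3(BJ)/def2-TZVP//B3LYP-D3(BJ)/def2-SVP in the gas phase. A second functional on the basis set of the geometry comes to a barrier of 14.0 kcal/mol in electronic energy above the separated molecules at PBE0-D3(BJ)/def2-SVP//B3LYP-D3(BJ)/def2-SVP in the gas phase. That functional on the other basis set stands at a barrier of 17.9 kcal/mol in electronic energy above the separated molecules at PBE0-D3(BJ)/def2-TZVP//B3LYP-D3(BJ)/def2-SVP in the gas phase. The remaining level, with its own functional and its own basis set, has a barrier of 19.5 kcal/mol in electronic energy above the separated molecules at ωB97X-D/6-311+G(d,p)//B3LYP-D3(BJ)/def2-SVP in the gas phase.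

Now the reaction energies, in the same order. For the level of the geometry the calculation has a reaction energy of -30.0 kcal/mol in electronic energy between the separate, relaxed molecules of the two sides at B3LYP-D3(BJ)/def2-SVP in the gas phase. With the dispersion term taken away, the step comes to a reaction energy of -20.8 kcal/mol in electronic energy between the separate, relaxed molecules of the two sides at B3LYP/def2-SVP//B3LYP-D3(BJ)/def2-SVP in the gas phase. Changing the basis set alone brings a reaction energy of -22.3 kcal/mol in electronic energy between the separate, relaxed molecules of the two sides at B3LYP-D3(BJ)/def2-TZVP//B3LYP-D3(BJ)/def2-SVP in the gas phase. The second functional stands at a reaction energy of -37.2 kcal/mol in electronic energy between the separate, relaxed molecules of the two sides at PBE0-D3(BJ)/def2-SVP//B3LYP-D3(BJ)/def2-SVP in the gas phase on the first basis set. On the other basis set it has a reaction energy of -31.0 kcal/mol in electronic energy between the separate, relaxed molecules of the two sides at PBE0-D3(BJ)/def2-TZVP//B3LYP-D3(BJ)/def2-SVP in the gas phase. The remaining level yields a reaction energy of -33.0 kcal/mol in electronic energy between the separate, relaxed molecules of the two sides at ωB97X-D/6-311+G(d,p)//B3LYP-D3(BJ)/def2-SVP in the gas phase.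

That leaves the distance of each barrier from the geometry's own level, once more in the same order. Start with the dispersion term: at B3LYP-D3(BJ)/def2-SVP, in electronic energy, the D3(BJ) dispersion term lowers the barrier, counted from the separated molecules, by 8.9 kcal/mol. Next, the basis set: in electronic energy in the gas phase, the change from B3LYP-D3(BJ)/def2-SVP to B3LYP-D3(BJ)/def2-TZVP//B3LYP-D3(BJ)/def2-SVP raises the barrier, counted from the separated molecules, by 4.7 kcal/mol. Then the second functional: in electronic energy in the gas phase, the change from B3LYP-D3(BJ)/def2-SVP to PBE0-D3(BJ)/def2-SVP//B3LYP-D3(BJ)/def2-SVP moves the barrier, counted from the separated molecules, by 0.9 kcal/mol: the two values count as about the same. In electronic energy in the gas phase, the change from B3LYP-D3(BJ)/def2-SVP to PBE0-D3(BJ)/def2-TZVP//B3LYP-D3(BJ)/def2-SVP raises the barrier, counted from the separated molecules, by 4.8 kcal/mol. For the remaining level, in electronic energy in the gas phase, the change from B3LYP-D3(BJ)/def2-SVP to ωB97X-D/6-311+G(d,p)//B3LYP-D3(BJ)/def2-SVP raises the barrier, counted from the separated molecules, by 6.4 kcal/mol.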